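`C[O:7][C@:9]1(CC2CCC2)[N:8]=[N:2]1`

Which bonds have to be broken and which made here? Look at C9-N8, C9-N2 and N8-N2 in this reaction: `C[O:7][C@:9]1(CC2CCC2)[N:8]=[N:2]1>>C[O:7][C:9]CC1CCC1.[N:8]#[N:2]`. As drawn, from left to right, this step is a loss of dinitrogen from a diazirine to a carbene.

What is the reactant, then? You have a three-membered ring of C9, N8 and N2: one carbon and two nitrogens, with a double bond drawn between N8 and N2. C9 is the one carbon of that ring, and it carries four bonds: one each to N8 and N2, and two to groups outside the ring. Which groups? A methyl group stands on O7, and O7 is bonded to C9, so C9 bears a methoxy group. The other group on C9 is a methylene, and that methylene is bonded to a cyclobutane, a four-membered ring of carbons. C9 carries no hydrogen, and no atom in the reactant has a formal charge drawn on it.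

Now, what must change? C9-N8 breaks and C9-N2 breaks, so the three-membered ring opens out completely and both links between the carbon and the nitrogens are lost in the same step. N8-N2 rises to a triple bond, and these two atoms leave as dinitrogen, the second product. What is left on C9? It now bears two bonds, one to O7 and one to the methylene carbon. The cyclobutane, the methylene and the methyl group are drawn alike on both sides of the arrow.

Both barriers are electronic energies in the gas phase, counted from the reactant at its lowest located minimum, on geometries from B3LYP-D3(BJ)/def2-SVP. From B3LYP-D3(BJ)/def2-SVP to B3LYP-D3(BJ)/def2-TZVP this step's barrier goes from 27.9 kcal/mol to 23.8 kcal/mol: by -4.1 kcal/mol. Over 56 steps of the class, computed alike, that change has a median of -4.4 kcal/mol; its middle eight tenths run from -5.3 kcal/mol to -3.3 kcal/mol: this step lies inside that span. Add the class's median to a barrier at B3LYP-D3(BJ)/def2-SVP: in eight of ten or more of these steps the sum lay within 1.1 kcal/mol of the barrier at B3LYP-D3(BJ)/def2-TZVP; on a next step of the class allow for as much. On this step itself 27.9 kcal/mol with the median added gives 23.5 kcal/mol, 0.3 kcal/mol from the 23.8 kcal/mol at B3LYP-D3(BJ)/def2-TZVP: within that allowance; with nothing added the two barriers lie 4.1 kcal/mol apart; this step is itself among the 56 steps counted.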